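`C[CH:1]=[C:3](O)O.C/[CH:8]=[N:2]/N`

The ring of four atoms in which the bonds change, C1, C3, N2 and C8 at the saddle point, belongs to the reaction `C[CH:1]=[C:3](O)O.C/[CH:8]=[N:2]/N>>C[CH:1]1[C:3](O)(O)[N:2](N)[CH:8]1C`. In this step a carbon-carbon bond forms, a carbon-nitrogen bond forms, a carbon-carbon double bond becomes a single bond and a carbon-nitrogen double bond becomes a single bond; the steps of its class, steps that start from two molecules, taken from a public data set and computed anew, all share this pattern of bonds between the same elements. The class takes in which changing bonds share an atom and leaves out all else in a structure; in size the members go up to 10 non-hydrogen atoms. One molecule is a propene with two hydroxyl groups at one end of its double bond: C3 bears both hydroxyl groups, and C1, the other carbon of that double bond, bears a methyl group and one hydrogen. The other molecule is the hydrazone of acetaldehyde: C8 bears a methyl group and one hydrogen, and N2, the other atom of its carbon-nitrogen double bond, bears an amino group. Both molecules are neutral as drawn. C8 joins C1 in a new carbon-carbon bond, and N2 joins C3 in a new carbon-nitrogen bond. C3-C1 drops to a single bond, and C8-N2 drops to a single bond. The two carbons that bear methyl groups are bonded to each other in the product, and the carbon with the hydroxyl groups is bonded to the nitrogen. The product is an azetidine, a new saturated ring of three carbons and one nitrogen: N2 bears the amino group and two ring carbons, C3 bears two hydroxyl groups and two ring atoms, and C1 and C8 each bear a methyl group, one hydrogen and two ring atoms. B3LYP-D3(BJ)/def2-SVP for energies, geometries and harmonic frequencies alike, ideal gases at 298.15 K and 1 atm each; in this class two molecules meet at the saddle point, and barriers count from the separated molecules. To the electronic barrier are added the changes in zero-point energy and thermal enthalpy and the entropy term, which is minus the temperature times the change in entropy. This step has an electronic barrier of 51.6 kcal/mol; in free energy it stands at 66.6 kcal/mol: a correction of +15.0 kcal/mol. By itself the entropy term is +14.9 kcal/mol: two molecules that moved freely are one unit at the saddle point, and that motion is now vibration. 82 steps of the class are counted: their median correction is +13.4 kcal/mol, and four of five run from +12.1 kcal/mol to +14.4 kcal/mol; this step's correction lies over that range. To estimate a further step of this class, add 13.4 kcal/mol to its electronic barrier and expect to be within 1.3 kcal/mol, as for at least four in five counted steps. Here: 65.0 kcal/mol by the sum, 66.6 kcal/mol by the calculation: 1.6 kcal/mol apart, outside the margin.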